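`CC(=O)O[C:5]1=[C:4](C)[CH2:2][O:1][C:7](=O)[CH2:3]1>>CC(=O)O[C:5]([C:4](C)=[CH2:2])=[CH2:3].O=[C:7]=[O:1]`

`C[C:4]1=[C:5](c2ccc(C(F)(F)F)cc2)[CH2:3][C:7](=O)[O:1][CH2:2]1>>C[C:4]([C:5](c1ccc(C(F)(F)F)cc1)=[CH2:3])=[CH2:2].O=[C:7]=[O:1]`

One class holds both reactions shown: taken from left to right as drawn, either one is a retro-hetero-Diels-Alder loss of carbon dioxide from a 3,6-dihydro-2-pyranone to a diene.

The same in the acetoxy member and the 4-(trifluoromethyl)phenyl member: one six-membered ring stands on the left-hand side, and one open-chain diene and one carbon dioxide stand on the right-hand side. The ring runs O1, C7, C3, C5, C4, C2 and back to O1, with a double bond between C5 and C4, a carbonyl oxygen on C7 and a methyl group on C4. On the right, C2, C4, C5 and C3 make up the four-carbon chain of the diene, while O1, C7 and the carbonyl oxygen make up the carbon dioxide. Two ring bonds are gone: C3-C7 breaks and C2-O1 breaks. C3-C5 rises to a double bond, C4-C2 rises to a double bond, and O1-C7 rises to a double bond. C5-C4 drops to a single bond. The one changed group sits on C5: an acetoxy group, bound through its single-bonded oxygen, in the acetoxy member, and a 4-(trifluoromethyl)phenyl group, bound through a ring carbon, in the 4-(trifluoromethyl)phenyl member. So on the left the group stands on an atom whose bonds change, next to C3, which is one end of a broken bond. On the right it is on that same C5, now an inner carbon of the diene, between C4 and the methylene end C3.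

The reaction energies compared are electronic ones, from the single level B3LYP-D3(BJ)/def2-SVP; lower means more negative or less positive, and a lower member is named only where the two differ by more than 1.0 kcal/mol; reactants and products keep their gas-phase structures, and the solvent model is applied to these in a single-point calculation; right-hand side less left-hand side, taken between the separate, relaxed molecules of the two sides: that is either member's reaction energy.

The reaction energies in the gas phase are 4.3 kcal/mol (the acetoxy member) and 4.0 kcal/mol (the 4-(trifluoromethyl)phenyl member); with a difference of 0.3 kcal/mol no lower member is named.

Taken in a conductor-like polarizable continuum model of acetonitrile, the reaction energy is 6.7 kcal/mol in the acetoxy member's case and 8.5 kcal/mol in the 4-(trifluoromethyl)phenyl member's; the difference comes to 1.8 kcal/mol, and the lower value belongs to the acetoxy member.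

The 4-(trifluoromethyl)phenyl member's reaction energy less the acetoxy member's equals the energy of an exchange on paper, in which the 4-(trifluoromethyl)phenyl member's reaction runs forwards and the acetoxy member's backwards.

The acetoxy member's reaction energy shifts by +2.4 kcal/mol between the gas phase and the conductor-like model of acetonitrile; the 4-(trifluoromethyl)phenyl member's shifts by +4.5 kcal/mol; the difference was -0.3 kcal/mol and becomes +1.8 kcal/mol: a change of 2.1 kcal/mol.

The count for this class covers 300 pairs built from 247 reactions: by size, reaction energies shift by 3.2 kcal/mol in the median and differences change by 0.5 kcal/mol; eight in ten differences change by no more than 1.0 kcal/mol; for the 215 pairs that can be ranked in the gas phase, the ranking in the conductor-like model of acetonitrile is the same in 198, reversed in 1 and too close to call in 16; the pairs counted for the class include this pair.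

Given a further pair from this class, the difference in the gas phase is kept as the estimate in the conductor-like model of acetonitrile, with 1.0 kcal/mol either way covering eight cases out of ten; the ranking is kept in 198 of 215 ranked pairs; single reaction energies are shifted at least twice as much, 3.2 kcal/mol against 0.5 kcal/mol in the median; agreement between the two settings is counted; the accuracy of the continuum model is a separate matter.

This pair: a change of 2.1 kcal/mol in the difference, outside the 1.0 kcal/mol that covers eight pairs in ten; and a ranking is possible in the conductor-like model of acetonitrile (the acetoxy member lower) but not in the gas phase.

How often such an estimate holds was counted on some computed cases of the class; for further cases it may hold less often.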